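The bonds to make and break stand in `C[C:6](=O)[N:4](C)/[C:7](C)=[N:1]/c1ccc(Cl)cc1>>C[C:6](=O)[N:1](c1ccc(Cl)cc1)/[C:7](C)=[N:4]/C`. C6-N1 forms. C6-N4 breaks. The step drawn here, read from left to right, is a 1,3-shift of an acyl group between the two nitrogens of an amidine.

Take the reactant atom by atom. C6 is the carbonyl carbon of an acetyl group: it carries a methyl group, a double bond to oxygen and a single bond to N4. N4 has three single bonds, to C6, to a methyl group and to C7. C7 carries a methyl group of its own, a single bond to N4 and a double bond to N1. N1 has two neighbours, C7 and a benzene ring. That six-membered ring has a chlorine atom para to the carbon bonded to N1, and it is the one ring in either drawing. So C7 is the single carbon that links the two nitrogens, and in the reactant the acetyl group stands on N4, the nitrogen with the methyl group. Neither molecule carries a formal charge, and the two are isomers.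

What is new in the product `C/[N:4]=[C:7](\C)[N:1]([C:6](C)=O)c1ccc(Cl)cc1` is the acetyl group on N1 and the double bond between C7 and N4. N4-C7 rises to a double bond and C7-N1 drops to a single bond in the same step. N1 now bears the acetyl group, the benzene ring and C7, while N4 bears its methyl group and C7.

Counted from the reactant at its lowest located minimum; in this class one molecule passes through the saddle point; all at B3LYP-D3(BJ)/def2-SVP in the gas phase, the geometries and harmonic frequencies too. The energy that vibrations keep at absolute zero, the zero-point energy, differs between starting point and saddle point: that difference is added. This reaction's barrier: 31.7 kcal/mol in electronic energy, 29.7 kcal/mol with zero-point energy; the correction is -2.0 kcal/mol. In the 59 reactions counted for this class the median correction is -1.7 kcal/mol, four in five from -2.0 kcal/mol to -1.4 kcal/mol. For a further reaction of the class: its electronic barrier less 1.7 kcal/mol, margin 0.3 kcal/mol: enough in at least four of five counted reactions. 31.7 kcal/mol less 1.7 kcal/mol leaves 30.0 kcal/mol; computed: 29.7 kcal/mol; the gap, 0.3 kcal/mol, lies inside the margin.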